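Student: In `CC[S:8]([CH2:1][CH3:7])=[N:9]S(=O)(=O)c1cccc(F)c1>>[CH2:7]=[CH2:1].CC[S:8][NH:9]S(=O)(=O)c1cccc(F)c1`, which bonds change, and how high is the barrier of this step?

Tutor: Start with the bonds that have to be made and broken: H7-N9 forms, while H7-C7 and C1-S8 break. The step drawn here, read from left to right, is a syn elimination of a sulfilimine over five centres, the nitrogen taking the beta hydrogen, giving an alkene and a sulfenamide. Now let us read the reactant with care, beginning at its centre. Sulfur S8 carries two ethyl groups and is drawn with a double bond to N9. One of those ethyl groups holds the labelled carbons, and the other carries no labels. In the labelled group, the methylene carbon C1 is bonded to S8 and C7, and it bears two hydrogens. Its neighbour C7 is a methyl carbon with three hydrogens, and H7 is one of them. Counted from S8, C1 is the alpha carbon and C7 the beta carbon. N9 has two neighbours in the reactant, S8 and the sulfur of a sulfonyl group, and it bears no hydrogen. That sulfonyl sulfur carries two oxygens, each drawn with a double bond, and a benzene ring with a fluorine meta to the sulfonyl group. Every atom is drawn without a formal charge.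

Two molecules stand on the product side. C7-C1 rises to a double bond, giving ethene. In the sulfenamide, N9 now bears the former H7 in a new N-H bond, and a single bond joins it to S8, which has N9 and an ethyl group as its two neighbours.

One level throughout, B3LYP-D3(BJ)/def2-SVP, geometries and harmonic frequencies included; 298.15 K, an ideal gas at 1 atm; in this class one molecule passes through the saddle point; each barrier is taken from the reactant at its lowest located minimum. A free energy of activation holds more than the electronic barrier: the changes in zero-point energy and thermal enthalpy, and the entropy change times minus the temperature. -3.0 kcal/mol: that is the correction of this step, whose barrier is 23.4 kcal/mol in electronic energy and 20.4 kcal/mol in free energy. With 95 of the class's steps counted the median correction is -3.6 kcal/mol; four in five range from -4.2 kcal/mol to -3.1 kcal/mol; the step told here lies over that range. To estimate a further step of this class, take 3.6 kcal/mol off its electronic barrier and expect to be within 0.6 kcal/mol, as for at least four in five counted steps. Here: 19.8 kcal/mol with the median correction, 20.4 kcal/mol by the calculation: 0.6 kcal/mol apart, inside the margin; the margin is the longer of that range's two sides from the median, so a step beyond the end nearer the median can still lie inside it. With the geometries unchanged, a better level, ωB97M-V/def2-TZVP, gives this step an electronic barrier of 35.2 kcal/mol.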